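`NC(=O)[CH2:3]/[CH:7]=[CH:4]\[CH:6]=[CH:9]/[CH:1]=[CH2:5]>>NC(=O)/[CH:3]=[CH:7]/[CH:4]=[CH:6]\[CH:9]=[CH:1]/[CH3:5]`

`C1CCC([CH2:3]/[CH:7]=[CH:4]\[CH:6]=[CH:9]/[CH:1]=[CH2:5])C1>>C1CCC(/[CH:3]=[CH:7]/[CH:4]=[CH:6]\[CH:9]=[CH:1]/[CH3:5])C1`

One class holds both reactions shown: taken from left to right as drawn, either one is a [1,7]-sigmatropic hydrogen shift.

The carbamoyl member and the cyclopentyl member share one open chain of seven carbon atoms, running C3, C7, C4, C6, C9, C1, C5, and in both the atom H3 is bonded to this chain on each side of the arrow. On the left-hand side of each reaction, C3 is a saturated carbon bearing H3, and C5 is a methylene end. On the right-hand side, C3 is an alkene carbon, and C5 is a methyl end bearing the former H3. The bond H3-C5 is new on the right-hand side, and the bond H3-C3 is gone. C3-C7, C4-C6 and C9-C1 are single on the left-hand side and double on the right-hand side. C7-C4, C6-C9 and C1-C5 are double on the left-hand side and single on the right-hand side. The one group that is changed is the substituent on C3. In the carbamoyl member it is the carbamoyl group, bonded through its carbonyl carbon; in the cyclopentyl member it is the cyclopentyl group, bonded through a ring carbon. On both sides of each reaction this group sits directly on C3, an atom whose bonds change, at the end of the chain opposite C5.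

The same structures, optimised at B3LYP-D3(BJ)/def2-SVP, are used for both kinds of energy, and the harmonic frequencies come from that level; one definition serves both members: right-hand side less left-hand side, taken between the reactant and the product, each at its lowest located minimum; the reaction energies compared come from the single level B3LYP-D3(BJ)/def2-SVP, for the gas phase; lower means more negative or less positive, and a lower member is named only where the two differ by more than 1.0 kcal/mol; each free energy is that of ideal gases at 1 atm and 298.15 K.

The carbamoyl member's reaction energy in electronic energy amounts to -5.1 kcal/mol, the cyclopentyl member's to -3.3 kcal/mol: a difference of 1.8 kcal/mol, and the carbamoyl member lies lower.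

For the reaction energy in free energy the calculation returns -5.3 kcal/mol for the carbamoyl member and -3.8 kcal/mol for the cyclopentyl member; the carbamoyl member's reaction energy is the lower of the two, by 1.5 kcal/mol.

Run the cyclopentyl member's reaction forwards and the carbamoyl member's backwards, on paper: the energy of that exchange is the cyclopentyl member's reaction energy less the carbamoyl member's.

The carbamoyl member's reaction energy shifts by -0.2 kcal/mol between electronic energy and free energy; the cyclopentyl member's shifts by -0.5 kcal/mol; with its sign, the difference is +1.8 kcal/mol before and +1.5 kcal/mol after the change, 0.3 kcal/mol apart.

The count for this class covers 140 pairs built from 63 reactions: signs aside, the median is 0.3 kcal/mol for a reaction energy's shift and 0.5 kcal/mol for a difference's change, and 0.8 kcal/mol bounds the change in eight pairs out of ten; a lower member is named in electronic energy in 90 pairs; in free energy that member stays lower in 80, gives way in none, and the call is too close in 10; this pair is part of that count.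

For a pair of the class that was not counted, carry the difference in electronic energy over unchanged; eight times out of ten the difference in free energy lies within 0.8 kcal/mol of that; of the 90 ranked pairs the ranking survives in 80; single reaction energies are shifted no more than differences in this class: 0.3 kcal/mol against 0.5 kcal/mol in the median; whether the harmonic treatment is right in itself, these counts do not say.

Carried over unchanged, this pair's difference would be off by 0.3 kcal/mol, within the 0.8 kcal/mol allowed; in electronic energy as in free energy, the lower reaction energy belongs to the carbamoyl member.

How often such an estimate holds was counted on some computed cases of the class; for further cases it may hold less often.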